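Acetoxy member: `CC(=O)O[C:6](/[CH:5]=[N:3]/C)=[C:2](C)[CH3:1]>>CC(=O)O/[C:6](=[CH:5]/[NH:3]C)[C:2](C)=[CH2:1]`

Isopropyl member: `CC(C)[C:6](/[CH:5]=[N:3]/C)=[C:2](C)[CH3:1]>>CC(C)/[C:6](=[CH:5]/[NH:3]C)[C:2](C)=[CH2:1]`

The pair shown is made of two reactions of a single class: each time, from left to right as drawn, a [1,5] sigmatropic shift of hydrogen from a methyl group, cis to the imine carbon and facing the lone pair of nitrogen, to the nitrogen of a 1-azadiene, giving a dienamine.

Same in both members: the reacting atoms, strung out as the chain N3, C5, C6, C2, C1, with H1 on C1. On the left-hand side each member is an azadiene, and C1 is a methyl carbon on C2. On the right-hand side each member is a dienamine: C1 is a methylene end, and N3 bears the former H1 as well as its methyl group. The H1-N3 bond is new, and the H1-C1 bond is gone. C1-C2 rises to a double bond and C6-C5 rises to a double bond; C2-C6 drops to a single bond and C5-N3 drops to a single bond.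

One group differs between the members, and it stands on C6: the acetoxy group, bonded through an oxygen, in the acetoxy member, and the isopropyl group, bonded through its central carbon, in the isopropyl member. C6 is an atom whose bonds change, which puts the group directly on such an atom on both sides. On the left-hand side C6 is one end of the C2-C6 double bond; on the right-hand side it is one end of the C6-C5 double bond. C5 separates C6 from N3, and C2 separates C6 from C1: these are the two atoms that hold H1 on the two sides.

Two reaction energies within 1.0 kcal/mol of each other are too close to call; otherwise the more negative one is named as the lower; what is compared throughout is the reaction energy at B3LYP-D3(BJ)/def2-SVP in the gas phase; neither kind of energy has structures of its own: structures and harmonic frequencies are those of B3LYP-D3(BJ)/def2-SVP; one definition serves both members: right-hand side less left-hand side, taken between the reactant and the product, each at its lowest located minimum; each free energy is that of ideal gases at 1 atm and 298.15 K.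

The reaction energies in electronic energy are 5.0 kcal/mol (the acetoxy member) and 2.7 kcal/mol (the isopropyl member): a difference of 2.3 kcal/mol, and the isopropyl member lies lower.

The acetoxy member's reaction energy in free energy amounts to 6.2 kcal/mol, the isopropyl member's to 5.1 kcal/mol, so that the isopropyl member lies 1.1 kcal/mol lower.

Run the isopropyl member's reaction forwards and the acetoxy member's backwards, on paper: the energy of that exchange is the isopropyl member's reaction energy less the acetoxy member's.

From electronic energy to free energy, +1.2 kcal/mol is the shift of the acetoxy member's reaction energy and +2.4 kcal/mol that of the isopropyl member's; with its sign, the difference is -2.3 kcal/mol before and -1.1 kcal/mol after the change, 1.2 kcal/mol apart.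

In this class, where 146 pairs of 120 reactions are counted, a reaction energy shifts by 1.1 kcal/mol in the median, a difference by 0.5 kcal/mol (sizes only); eight in ten differences change by 0.9 kcal/mol at most; 95 pairs can be ranked in electronic energy, and in free energy the ranking is unchanged in 80, reversed in none and lost, as too close, in 15; this pair is one of the pairs counted for the class.

If a further pair from the class is to be judged, no correction is applied: the difference in electronic energy is taken over in free energy, and eight times out of ten that misses by 0.9 kcal/mol or less; the ranking is kept in 80 of 95 ranked pairs; for a single reaction energy the median shift is 1.1 kcal/mol: at least twice a difference's 0.5 kcal/mol; the counts compare one setting with the other and give no verdict on the harmonic treatment.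

This pair: a change of 1.2 kcal/mol in the difference, outside the 0.9 kcal/mol that covers eight pairs in ten; and the isopropyl member keeps the lower reaction energy from electronic energy to free energy.

How often such an estimate holds was counted on some computed cases of the class; for further cases it may hold less often.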